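The forecaster thought first of a ring being pinched across its middle. I follow that thought. I start from `C[C:6]1=[C:5](O)[N:4]=[C:8](N)NC1`. It is a six-membered ring. C6 bears a methyl group and is drawn with a double bond to C5. C5 bears the hydroxyl group and is joined to N4. N4 is drawn with a double bond to C8, and C8 bears the amino group. On the other side of the ring a methylene group and a ring nitrogen link C6 and C8.

The product is `C[C:6]12CN[C:8]1(N)[N:4]=[C:5]2O`. The C8-C6 bond forms. That splits the six-membered ring into two fused four-membered rings. C5-C6 drops to a single bond. C5-N4 rises to a double bond. C8-N4 drops to a single bond. The four reacting atoms C6, C5, N4 and C8 make up the ring of the transition state.

Now the expectations. The forecaster reasoned that this is a four-electron ring closure whose sense of rotation is forced by the ring. It reasoned that such a closure is electronically disfavored, so the barrier should be costly. The forecaster argued that the fused bicyclic product should lie well above the reactant, so that the transition state would look like the product. The methyl and amino groups were thought to help the two termini only slightly. For the forming bond, the forecaster pictured a distance compressed from the separation across the ring, yet it expected that distance to remain stretched beyond the final bond.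

I commit to that picture and turn to the geometry. The calculation gives a C8-C6 distance of 2.01 Å at the transition state. For the finished bond it gives a C8-C6 distance of 1.59 Å at the product end of the path. As for the course of the closure, the path has a single stage.

How far along is the new bond at the saddle point? A convention is needed here: the charges are IAO charges and the bond orders are of Wiberg's kind, in the IAO basis, at B3LYP-D3(BJ)/def2-SVP. The calculation gives a C8-C6 bond order of 0.49 at the transition state, and C8-C6 has made 54% of its change in bond order. Around the four-membered ring it also gives a C5-C6 bond order of 1.07, a C5-N4 bond order of 1.60 and a C8-N4 bond order of 1.01.

Now the energies. One more convention: what follows is electronic energy at ωB97M-V/def2-TZVP on geometries from B3LYP-D3(BJ)/def2-SVP in the gas phase wherever nothing else is named, with each barrier counted from the minimum at the reactant end of the path. The calculation gives a 55.9 kcal/mol barrier in electronic energy above the minimum at the reactant end of the path at ωB97M-V/def2-TZVP//B3LYP-D3(BJ)/def2-SVP in the gas phase. For the whole step it gives a reaction energy of 41.0 kcal/mol in electronic energy between the minima at the two ends of the path at ωB97M-V/def2-TZVP//B3LYP-D3(BJ)/def2-SVP in the gas phase. How much does the method matter? By the calculation, the same saddle point gives a barrier in electronic energy above the minimum at the reactant end of the path in the gas phase of 59.7 kcal/mol at B3LYP-D3(BJ)/def2-SVP, 59.1 kcal/mol at M06-2X/def2-TZVP and 55.9 kcal/mol at ωB97M-V/def2-TZVP.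

I go through the items one at a time. On the height: the blind forecast of 63.0 kcal/mol for the barrier in electronic energy above the minimum at the reactant end of the path at ωB97M-V/def2-TZVP//B3LYP-D3(BJ)/def2-SVP in the gas phase came out 7.1 kcal/mol too high. On the C8-C6 distance: the blind forecast of 2.05 Å for C8-C6 at the transition state came out 0.04 Å too long, which counts as a hit. On the place of the transition state along the path: the blind forecast that the transition state would be late does not hold: the transition state is central.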